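`c1cc[cH:5][c:4]2c1c(c[cH:3][c:9]2-[n:1]1[c:6](nc2cnc[cH:10][c:2]21)[O:7][C@H](C(=O)O)C)C1CC1`

An imidazole ring fused to a pyridine ring forms one half of this molecule, and its nitrogen N1 bonds to C9 of a naphthalene, which carries a cyclopropyl group on the carbon across the ring from C9: `c1cc[cH:5][c:4]2c1c(c[cH:3][c:9]2-[n:1]1[c:6](nc2cnc[cH:10][c:2]21)[O:7][C@H](C(=O)O)C)C1CC1`. The side chain on O7 is a propanoic acid joined through the carbon next to its carboxyl group, and that carbon holds a methyl group and a stereocentre. The structures and energies are those of OrbMol v2 (a neural network potential). The single bond N1-C9 serves as the axis, and the bicyclic half and the naphthalene turn against each other about it. No bond forms or breaks: this is a biaryl-type turn through the plane. Next to the axis, C6 bears an ether oxygen, C2 belongs to a fused ring, C4 belongs to a fused ring and C3 bears a hydrogen. Two further hydrogens deserve notice: H10 sits on the pyridine carbon bonded to C2, and H5 sits on the naphthalene carbon bonded to C4.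

The drawing leaves several matters open. Which edge of each half passes which edge of the other? How far do the ring planes come into line at the transition state? Which atoms meet there, and at what distance? What does the crossing cost, and where does the end lie against the start?

In the flat form C6 lines up with C3, and C2 with C4. At the start the angle between the two ring planes is about 65°, at the saddle point 20°, at the end about 65°. The torsion angle C6-N1-C9-C4 is 165° at the saddle. N1-C9 moves from 1.43 Å through 1.45 Å in the transition state to 1.43 Å. The angle C6-N1-C9 reads 122° at the saddle point, against 128° at the start and 127° at the end. At the saddle point, where C6 meets C3, O7···H3 is down to 2.10 Å. On the edge where C2 faces C4, the closest contact at the transition state is H10···H5 at 1.76 Å. The potential approximates ωB97M-V with def2-TZVPD. The three points now receive their energies from these geometries. Values are gas-phase electronic energy, measured from the starting form, except where stated. The turn requires a climb of 28.7 kcal/mol in electronic energy to the saddle point, and the same crossing carries a barrier of 29.9 kcal/mol in free energy at 298 K, low modes after Grimme. One starting conformer stands behind the barrier. The end lies at 0.4 kcal/mol in electronic energy against the start, which counts as level, and the free energy of the step at 298 K comes to 0.3 kcal/mol. The passage with C6 facing C4 was not computed.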